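Take a look at this step with me, and read it from left to right: `C[C:1](=O)[O:9]/[CH:7]=[CH:4]\[CH:2]=[N:5]\c1ccccc1>>C[C:1](=O)[N:5](c1ccccc1)/[CH:2]=[CH:4]\[CH:7]=[O:9]`. What would you think first? The forecaster pictured a closed cycle running through C1, O9, C7, C4, C2 and N5. As drawn, from left to right, this step is a 1,5-shift of an acyl group from oxygen to nitrogen.

Now read the drawing yourself. On the left an acetyl group sits on O9, O9 is joined to C7, C7 and C4 share a double bond, C4 is joined to C2, and C2 and N5 share a double bond, with a phenyl ring on N5. On the right the acetyl group sits on N5, next to the phenyl ring, and the chain runs from N5 through C2 and C4 to C7, which ends in a double bond to O9. So N5-C1 forms and O9-C1 breaks. C2-C4 rises to a double bond, and so does C7-O9, while N5-C2 and C4-C7 each drop to a single bond.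

How did the forecaster get from there to a barrier? It reasoned that the cis arrangement of the chain would let the nitrogen lone pair reach C1 at no torsional cost. The forecaster expected one concerted motion, with C1 passing through a nearly tetrahedral arrangement. The forecaster argued that the phenyl ring on N5 would pull electron density away and leave a modest nucleophile. It reasoned that the acetate carbonyl would lack strong activation and would have to pyramidalize. The forecaster judged that the organised cycle would help and that these two drawbacks would cost energy, and it guessed a figure from that balance.

And the lengths? The forecaster expected both bonds to C1 to be long and comparable at the saddle point. It expected N5-C1 to be the longer of the two. The forecaster concluded that the transition state would be central.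

Now the calculation. How high is the climb? For everything that follows, the level is ωB97M-V/def2-TZVP//B3LYP-D3(BJ)/def2-SVP in the gas phase and the energies are given in electronic energy, unless something else is named; a barrier is counted from the minimum at the reactant end of the path. The step needs an 11.2 kcal/mol barrier in electronic energy above the minimum at the reactant end of the path at ωB97M-V/def2-TZVP//B3LYP-D3(BJ)/def2-SVP in the gas phase. The blind forecast of 30.0 kcal/mol for the barrier in electronic energy above the minimum at the reactant end of the path at ωB97M-V/def2-TZVP//B3LYP-D3(BJ)/def2-SVP in the gas phase was 18.8 kcal/mol too high. The balance of the step is a -3.8 kcal/mol reaction energy in electronic energy between the minima at the two ends of the path at ωB97M-V/def2-TZVP//B3LYP-D3(BJ)/def2-SVP in the gas phase.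

Back to the two bonds at C1. What length does the forming bond reach? The optimised structure has an N5-C1 distance of 1.85 Å at the transition state, against an N5-C1 distance of 1.45 Å at the product end of the path. The blind forecast of 1.95 Å for N5-C1 at the transition state was 0.10 Å too long, which counts as a hit. And the breaking bond? It starts from an O9-C1 distance of 1.39 Å at the reactant end of the path and stands at an O9-C1 distance of 1.61 Å at the transition state. The forecast of 1.85 Å for O9-C1 was 0.24 Å too long.

How far have the bonds come at the saddle point? Before you answer, a word on terms: by bond order is meant the Wiberg bond order in the IAO basis, by charge the IAO charge, at B3LYP-D3(BJ)/def2-SVP. In the calculation the transition state has a bond order of 0.47 for N5-C1 at the transition state and a bond order of 0.62 for O9-C1. Along the chain you find a bond order of 1.27 for C2-C4 and a bond order of 1.31 for C7-O9. Beside them stand a bond order of 1.59 for N5-C2 and a bond order of 1.51 for C4-C7. N5-C1 has made 47% of its change in bond order, and O9-C1 has made 36% of its change in bond order. On average the two forming and breaking bonds stand at 42% of their change in bond order. The blind forecast that the transition state would be central holds: the saddle point is central.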